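The forecaster could see the structures and the bonds that change; it could see no length, no energy and no other number of the calculation. What can be read from the drawing alone? The reaction is `C[C@@]1(C=O)C[C@H:2]2[N:1]=[N:4][C@:7]1(C)[N:5]=[N:3]2>>C[C@@]1(C=O)C[CH:2]=[N:1][N:4]=[C:7]1C.[N:3]#[N:5]`. The step drawn here, read from left to right, is a retro-Diels-Alder loss of dinitrogen from the bicyclic adduct of an azine and an alkene. Three two-atom bridges join C2 and C7 in the cage: N1-N4, N5-N3 and the methylene with its quaternary neighbour. C2 carries a hydrogen and the methylene group. C7 carries a methyl group and the ring carbon that bears the formyl group and a second methyl. As drawn, C7-N5 and N3-C2 break and N5-N3 leaves as dinitrogen. C7-N4 and C2-N1 each rise to a double bond and N5-N3 to a triple bond, while N1-N4 drops to a single bond.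

The forecaster reasoned that this loss of dinitrogen would release a great deal of energy. It concluded that the transition state should come early, with the breaking bonds only modestly stretched. The forecaster reasoned that partial radical or cationic character would be better stabilised at the quaternary C7 than at the methine C2. The C7-N5 bond should therefore stretch further than N3-C2. The forecaster judged that the second nitrogen bridge would make this step easier than in a plain hydrocarbon-bridged analogue. It expected a barrier that needs heating but not severe heating.

What has to be known, then, is how each breaking bond actually stretches. One bond to look at is C7-N5. The calculation has C7-N5 at 1.48 Å at the reactant end of the path, and then C7-N5 at 1.84 Å at the transition state. The forecast of 2.25 Å for C7-N5 is 0.41 Å longer than the calculated value. And what of the other bond, N3-C2? The optimised structures give N3-C2 at 1.47 Å at the reactant end of the path, and then N3-C2 at 1.79 Å at the transition state. The forecast of 2.05 Å for N3-C2 is 0.26 Å longer than the calculated value.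

Is an intermediate hiding between the two ends? The path runs in one stage. Is the saddle point a genuine one? The optimised structure has a single imaginary frequency of 528i cm-1. Which motion carries the molecule across? C7-N5 makes up 46% of the stretching of the two breaking bonds in the imaginary mode, and N3-C2 makes up 54% of the stretching of the two breaking bonds in the imaginary mode.

Lengths alone leave the bonding open. As for the measures from here on, charges are IAO charges and bond orders are Wiberg bond orders in the IAO basis, at B3LYP-D3(BJ)/def2-SVP. The two breaking bonds stand at C7-N5 with a bond order of 0.54 at the transition state and N3-C2 with a bond order of 0.58. The leaving pair has N5-N3 with a bond order of 2.34. The ring that stays has C7-N4 with a bond order of 1.26, C2-N1 with a bond order of 1.26 and N1-N4 with a bond order of 1.55. How far along the way does that place each breaking bond? C7-N5 has covered 43% of the way to its product bond order, and N3-C2 has covered 40% of the way to its product bond order. On average the two breaking bonds stand at 42% of their change in bond order, with a synchronicity of 0.96 at the transition state. The blind forecast that the transition state would be early does not hold: this is a central transition state.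

What remains is the energy, and its terms must be fixed before any number enters: energies are given in electronic energy at ωB97M-V/def2-TZVP//B3LYP-D3(BJ)/def2-SVP in the gas phase, unless something else is named, and a barrier is counted from the reactant at its lowest located minimum. What does the whole step deliver? The calculation arrives at a reaction energy of -36.0 kcal/mol in electronic energy between the separate, relaxed molecules of the two sides at ωB97M-V/def2-TZVP//B3LYP-D3(BJ)/def2-SVP in the gas phase. Does a surrounding continuum alter the height of the climb? Going from the gas phase to the SMD (solvation model based on density) continuum model of acetonitrile at B3LYP-D3(BJ)/def2-SVP, in electronic energy, moves the barrier, counted from the reactant at its lowest located minimum, by 0.3 kcal/mol, which counts as about the same. Going from the gas phase to the SMD (solvation model based on density) continuum model of toluene at B3LYP-D3(BJ)/def2-SVP, in electronic energy, moves the barrier, counted from the reactant at its lowest located minimum, by 0.4 kcal/mol, which counts as about the same. Does the height depend on the method? Keeping the structures of the saddle point and of the minima on both sides as B3LYP-D3(BJ)/def2-SVP gave them, the barrier in electronic energy above the reactant at its lowest located minimum in the gas phase is 10.0 kcal/mol at B3LYP-D3(BJ)/def2-SVP, 9.5 kcal/mol at B3LYP/6-31G(d), 9.9 kcal/mol at B3LYP-D3(BJ)/6-31G(d), 12.6 kcal/mol at PBE0-D3(BJ)/def2-TZVP and 13.0 kcal/mol at ωB97M-V/def2-TZVP. The blind forecast of 30.0 kcal/mol for the barrier in electronic energy above the reactant at its lowest located minimum at ωB97M-V/def2-TZVP//B3LYP-D3(BJ)/def2-SVP in the gas phase lies 17.0 kcal/mol over the calculated value.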